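Picture yourself in the forecaster's seat. What could it see? The drawn reactant `C[C@@H:6]([OH:9])[CH2:2][CH:1]=O`, the two products `C[CH:6]=[CH2:2]` and `O=[CH:1][OH:9]`, and the list of bonds that change. What could it not see? Any number from the calculation: no energy, no length, no bond order.

Read the structures with me. The hydroxyl oxygen O9 sits on C6. C6 is joined to the methylene carbon C2. C2 is joined to the aldehyde carbon C1. On the product side O9 belongs to the acid and the hydrocarbon has an alkene. So the O9-C1 bond forms. The C2-C1 bond breaks, and the C6-O9 bond breaks too. The C6-C2 bond rises to a double bond. The hydrogen on O9 stays on O9 from start to finish. The reacting atoms C6, C2, C1 and O9 close a ring of four atoms at the transition state.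

How did the forecast run from there? The forecaster reasoned that a four-center exchange of two sigma bonds is orbitally disfavored in a thermal, suprafacial pathway. It thought that the hydroxyl oxygen would be a weak nucleophile toward the aldehyde carbon. It also thought that the developing alkene would push electrons poorly. The barrier was therefore expected to lie above what a six-center path would show. The forecaster judged that the methyl group on C6 and the carbonyl on C1 would help without changing the four-center character. The forecaster assumed that the step would trade single bonds for bonds of about equal worth, so it expected the two ends of the path to lie close in energy. From this the forecaster concluded that the transition state should be balanced between reactant and product. The breaking carbon-oxygen bond was expected to be noticeably stretched from its single-bond length. The forming carbon-oxygen bond was expected to be advanced but short of a full bond.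

Now to the calculation, and you begin with geometry. The breaking bond starts with a C6-O9 distance of 1.42 Å at the reactant end of the path. The saddle point has a C6-O9 distance of 1.99 Å at the transition state. The forecast of 2.05 Å for C6-O9 came out 0.06 Å too long, which counts as a hit.

What about the new bond to the aldehyde carbon? The optimised saddle point shows an O9-C1 distance of 1.59 Å, and the path ends with an O9-C1 distance of 1.34 Å at the product end of the path. For this second length, the blind forecast of 1.95 Å for O9-C1 at the transition state came out 0.36 Å too long.

The third bond of the ring goes from a C2-C1 distance of 1.51 Å at the reactant end of the path to a C2-C1 distance of 1.81 Å at the transition state. The structure is a true saddle point with a single imaginary frequency of 686i cm-1.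

How high is the climb? You need a convention here: what follows is electronic energy at M06-2X/def2-TZVP on geometries from B3LYP-D3(BJ)/def2-SVP in the gas phase wherever nothing else is named, with each barrier counted from the minimum at the reactant end of the path. Two other levels come ahead of it. One gives a 56.1 kcal/mol barrier in electronic energy above the minimum at the reactant end of the path at B3LYP-D3(BJ)/def2-SVP in the gas phase. Another gives a 59.4 kcal/mol barrier in electronic energy above the minimum at the reactant end of the path at ωB97M-V/def2-TZVP//B3LYP-D3(BJ)/def2-SVP in the gas phase. The value to be judged is a 61.5 kcal/mol barrier in electronic energy above the minimum at the reactant end of the path at M06-2X/def2-TZVP//B3LYP-D3(BJ)/def2-SVP in the gas phase. The blind forecast of 65.0 kcal/mol for the barrier in electronic energy above the minimum at the reactant end of the path at M06-2X/def2-TZVP//B3LYP-D3(BJ)/def2-SVP in the gas phase came out 3.5 kcal/mol too high. The two ends of the path are separated by a reaction energy in electronic energy between the minima at the two ends of the path at M06-2X/def2-TZVP//B3LYP-D3(BJ)/def2-SVP in the gas phase that comes to 2.3 kcal/mol.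

How far have the bonds come at the top? A word on the measure: the bond orders are of Wiberg's kind, in the IAO basis and the charges are IAO charges, at B3LYP-D3(BJ)/def2-SVP. In these terms O9-C1 has covered 60% of the way to its product bond order at the transition state. Next, C6-O9 has covered 65% of the way to its product bond order. For the carbon-carbon bond, C2-C1 has covered 41% of the way to its product bond order. Over the whole set, on average the three forming and breaking bonds stand at 55% of their change in bond order. On where the saddle point stands along the path, the blind forecast that the transition state would be central holds: the transition state is central.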